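Start with the bonds that have to be made and broken, in the reaction as drawn: `CO/[CH:5]=[CH:6]/[CH2:7][B:4](OC)OC.FC(F)[CH:9]=[O:2]>>CO[C@@H:5]([CH:6]=[CH2:7])[C@@H:9](C(F)F)[O:2][B:4](OC)OC`. As drawn, from left to right, this step is an allylboration of an aldehyde. C5-C9 and B4-O2 are the two bonds to make, and C7-B4 is the one to break.

The boron partner is a chain of three carbons. C5 carries a methoxy group and one hydrogen and is double-bonded to C6, which carries one hydrogen. C6 is joined by a single bond to C7, a methylene carbon, and C7 holds B4. Besides C7, B4 carries two methoxy groups, so the boron has three bonds in all. The double bond is drawn with the methoxy group on C5 and the methylene carbon C7 on opposite sides. The other molecule is difluoroacetaldehyde: C9 carries one hydrogen and a difluoromethyl group and is double-bonded to O2.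

The new carbon-carbon bond, C5-C9, joins the methoxy-bearing end of the chain to the aldehyde carbon. The boron leaves the other end of the chain, C7, and takes up the aldehyde oxygen O2. C5-C6 drops to a single bond, C6-C7 rises to a double bond, and O2-C9 drops to a single bond.

In the product, C5 bears a terminal vinyl group and C9 beside its methoxy group and hydrogen. C9 now bears O2 through a single bond, and B4 bears three oxygens: O2 and those of the two methoxy groups. C5 and C9 are both drawn as stereocentres.

Both barriers are electronic energies in the gas phase, counted from the separated molecules, on geometries from B3LYP-D3(BJ)/def2-SVP. This step's numbers are for its boat transition state. 13.3 kcal/mol at B3LYP/def2-SVP, 3.6 kcal/mol at B3LYP-D3(BJ)/def2-SVP: this step's barrier moves by -9.7 kcal/mol between the two. Of its class 70 steps are computed alike: for them that move has a median of -9.2 kcal/mol, and eight of ten lie between -10.1 kcal/mol and -7.9 kcal/mol: this step lies inside that span. A next step of this class computed alike: its barrier at B3LYP/def2-SVP plus the class's median, give or take 1.3 kcal/mol, is what to expect at B3LYP-D3(BJ)/def2-SVP: it held in eight of ten or more of these steps. For this step the sum is 4.1 kcal/mol and the barrier at B3LYP-D3(BJ)/def2-SVP 3.6 kcal/mol: 0.5 kcal/mol apart, within the allowance; without the median added the miss is 9.7 kcal/mol; this step is itself among the 70 steps counted. With the geometries unchanged, a better level, ωB97M-V/def2-TZVP, gives this step a barrier of 13.1 kcal/mol.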